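What did the forecaster have in hand, and what was kept from it? It saw the reactant `C=CCSC(=C)c1ccc(F)cc1` and the product `C=CCCC(=S)c1ccc(F)cc1`, the list of bonds that change, and the method to be used. It saw no energy, no distance and no bond order.

The drawn structures already say a good deal. In `Fc1ccc([C:8]([S:2][CH2:5][CH:4]=[CH2:9])=[CH2:1])cc1` the sulfur S2 links the allyl carbon C5 to C8, and C8 carries both the fluorophenyl ring and the terminal methylene C1. On the way to the product, C1-C9 forms and S2-C5 breaks. C8-S2 rises to a double bond, and C1-C8 drops to a single bond. In the allyl part, C5-C4 rises to a double bond, and C4-C9 drops to a single bond. The reacting atoms C1, C8, S2, C5, C4 and C9 close a ring of six atoms at the transition state, in a chair shape.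

How high should the climb be? The forecaster reasoned that the bond from sulfur to the allyl carbon is long, soft and polarizable, so that it should break more easily than the corresponding bond to oxygen. It thought that the aryl group on C8 would stabilise whatever partial character builds up at that carbon at the saddle point. The forecaster concluded that the barrier should lie noticeably below that of an ordinary oxygen analogue.

How long should the two partial bonds be? The forecaster argued that the breaking bond starts out long because sulfur is a large atom, and it expected a clear stretch from there. It expected the forming carbon-carbon contact to be the shorter of the two, with both partial bonds extended by a comparable fraction. The forecaster judged that bond making and bond breaking would be roughly balanced, and its guess for the transition state was central.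

Now to the calculation, beginning with geometry. What has to be known about the breaking bond is its starting length and its length at the saddle point. The optimised structures show an S2-C5 distance of 1.85 Å at the reactant end of the path and an S2-C5 distance of 2.29 Å at the transition state. On this bond, the forecast of 2.50 Å for S2-C5 came out 0.21 Å too long. The forming bond needs the same two anchors, taken from the other side. The computed path has a C1-C9 distance of 2.11 Å and a C1-C9 distance of 1.55 Å at the product end of the path. The blind forecast of 2.35 Å for C1-C9 at the transition state came out 0.24 Å too long.

Lengths of bonds to different elements are awkward to set against each other. How far has each bond come by another yardstick? A convention is needed for that: charges are IAO charges and bond orders are Wiberg bond orders in the IAO basis, at B3LYP-D3(BJ)/def2-SVP. The saddle point carries a bond order of 0.44 for C1-C9 at the transition state and a bond order of 0.50 for S2-C5. Counted as progress, C1-C9 has covered 45% of the way to its product bond order, and S2-C5 has covered 48% of the way to its product bond order. What of the four bonds that only change their order? The two on the sulfur side have a bond order of 1.32 for C8-S2 and a bond order of 1.43 for C1-C8, and the allyl part has a bond order of 1.42 for C5-C4 and a bond order of 1.45 for C4-C9. As to where the saddle point stands along the path, the blind forecast that the transition state would be central holds: the transition state is central.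

The energy remains, and an energy means nothing until its reference is fixed: barriers are counted from the minimum at the reactant end of the path; unless something else is named they are given in electronic energy, in the gas phase, at PBE0-D3(BJ)/def2-TZVP//B3LYP-D3(BJ)/def2-SVP. Between the two ends the calculation finds a reaction energy of -3.4 kcal/mol in electronic energy between the minima at the two ends of the path at PBE0-D3(BJ)/def2-TZVP//B3LYP-D3(BJ)/def2-SVP in the gas phase. The climb to the chair comes out as a 20.8 kcal/mol barrier in electronic energy above the minimum at the reactant end of the path at PBE0-D3(BJ)/def2-TZVP//B3LYP-D3(BJ)/def2-SVP in the gas phase. For this quantity, the blind forecast of 22.0 kcal/mol for the barrier in electronic energy above the minimum at the reactant end of the path at PBE0-D3(BJ)/def2-TZVP//B3LYP-D3(BJ)/def2-SVP in the gas phase came out 1.2 kcal/mol too high, which counts as a hit.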